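Let us start with what you can read straight off the drawing: `C[C:5]#[N+:6][S-:8].C[C:7](C)=[CH:9]OC(F)(F)F>>C[C:5]1=[N:6][S:8][C@H:9](OC(F)(F)F)[C:7]1(C)C`. What sits on the reacting atoms of the left-hand partner? C5 carries one methyl group and is joined by a triple bond to N6. N6 bears a formal positive charge and is joined to S8, which bears a formal negative charge and is bonded to nothing else. You are looking at a row of three reacting atoms: carbon, nitrogen and sulfur, with a methyl group on the carbon end.

And the other partner? Its reacting atoms are the two ends of one carbon-carbon double bond, C7-C9. C7 carries two methyl groups and no hydrogen. C9 carries one hydrogen and an oxygen, and that oxygen carries a trifluoromethyl group. The two ends of this double bond are plainly different, and you have to read from the product which end goes where.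

Which atoms meet, then? Look at the right-hand side: C5 is bonded to C7, and S8 is bonded to C9. Two bonds form, C5-C7 and S8-C9. What becomes of the multiple bonds? C5-N6 drops to a double bond, and C7-C9 drops to a single bond. The nitrogen-sulfur bond is drawn single on both sides, and both formal charges are gone from the drawn product.

The product as drawn carries a ring of five atoms: three carbons, one nitrogen and one sulfur. C7 keeps both of its methyl groups, and C5 keeps its one. C9 has four different neighbours: hydrogen, the oxygen, S8 and C7. It is a stereocentre, and the product is drawn as one of its two mirror forms.

All of this happens in one step, with one saddle point. How high is its barrier?

No structure was relaxed in a solvent: each number there rests on single points at the gas-phase geometries and is set against the gas phase; energies are electronic, at B3LYP-D3(BJ)/def2-SVP, the barrier counted from the complex of the two partners; 0.5 kcal/mol or less counts as about the same. The calculation gives this step a barrier of 18.8 kcal/mol in the gas phase. For acetonitrile, the conductor-like model raises the barrier by 0.7 kcal/mol; SMD raises it by 1.1 kcal/mol. For toluene, the conductor-like model raises the barrier by 0.4 kcal/mol; SMD raises it by 1.1 kcal/mol: the first counts as about the same as in the gas phase. Between the two solvents in the conductor-like model the barrier differs by 0.3 kcal/mol, which counts as about the same. Charges are IAO charges. The labelled atoms are C5, N6 and S8 of the carbon-nitrogen-sulfur row and C7 and C9 of the carbon-carbon double bond, and at them C5-C7 and S8-C9 form, C5-N6 drops to a double bond and C7-C9 drops to a single bond. The labelled atoms bear about as much charge, whatever its sign, at the transition state as at the reactant end of the path. In every 100 steps computed alike whose labelled atoms bear about as much charge, signs aside, at the transition state, acetonitrile in the conductor-like model lowers the barrier in 48, raises it in 17 and leaves it about the same in 35: this step belongs to the 17 with the higher barrier; in SMD acetonitrile raises this step's barrier.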